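`C[N+:6](=[CH2:9])[CH2-:1].COc1cccc([C:7]#[CH:2])c1`

The ring of atoms in which the bonds change has five members: C1, N6 and C9 belong to `C[N+:6](=[CH2:9])[CH2-:1]`, and C2 and C7 belong to `COc1cccc([C:7]#[CH:2])c1`. The step as drawn is `C[N+:6](=[CH2:9])[CH2-:1].COc1cccc([C:7]#[CH:2])c1>>COc1cccc([C:7]2=[CH:2][CH2:9][N:6](C)[CH2:1]2)c1`.

As drawn, from left to right, this step is a 1,3-dipolar cycloaddition of an azomethine ylide to an alkyne.

In the azomethine ylide N6 carries a methyl group and a formal positive charge; it is double-bonded to C9 and single-bonded to C1, which carries the formal negative charge. C1 and C9 are the two carbon ends of this unit, with N6 between them. The alkyne has C2 as its terminal carbon, bearing one hydrogen, and C7 as the carbon that bears the aryl ring; the methoxy group stands meta to C7 on that ring. The aryl ring and the methoxy group keep their bonds as drawn. Two bonds form, C9-C2 and C1-C7, and they close the five-membered ring of `COc1cccc([C:7]2=[CH:2][CH2:9][N:6](C)[CH2:1]2)c1`, with N6 in the ring and its methyl group still on it. In the drawn product C9-N6 drops to a single bond, and C2-C7, drawn triple in the alkyne, is drawn double, with the aryl ring still on C7.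

For the energies that come, unless something else is named, barriers are counted from the complex of the two partners and given in electronic energy, in the gas phase, at B3LYP-D3(BJ)/def2-SVP. For the bonds, the bond orders are of Wiberg's kind, in the IAO basis.

The pairs to watch are C9 with C2 and C1 with C7, the atoms that the new bonds join. In the calculation, 1% into the stretch of the path in which the bonds change, the electronic energy at B3LYP-D3(BJ)/def2-SVP in the gas phase stands at 1.1 kcal/mol above the complex of the two partners; C9-C2 is 2.76 Å long (bond order 0.09), C1-C7 is 2.85 Å long (0.06).

Where does the transition state lie? The transition state comes at 21% of the stretch of the path in which the bonds change. How high does the energy stand at that saddle point? The calculation gives a barrier of 2.1 kcal/mol at B3LYP-D3(BJ)/def2-SVP in the gas phase, in electronic energy, above the complex of the two partners. Beside it stands a barrier of 3.6 kcal/mol at ωB97M-V/def2-TZVP//B3LYP-D3(BJ)/def2-SVP in the gas phase, in electronic energy, above the complex of the two partners.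

How far have the two forming bonds come at the transition state? At the transition state the two forming bonds stand, on average, at 16% of their change in bond order; under 40% counts as early and over 60% as late, so it is early; the per cent of the stretch measures something else, the place on the way. Seen whole, along the path the bonds change in one stage.

The next place to look at is the same two pairs, C9 with C2 and C1 with C7. Along the computed path, 74% into the stretch of the path in which the bonds change, the electronic energy at B3LYP-D3(BJ)/def2-SVP in the gas phase stands at 36.9 kcal/mol below the complex of the two partners; C9-C2 is 1.71 Å long (bond order 0.90), C1-C7 is 1.98 Å long (0.72). At 74% of that stretch the path is not yet at its end: the energy there lies 43.5 kcal/mol above the minimum at the product end of the path. The step has a reaction energy of -80.4 kcal/mol at B3LYP-D3(BJ)/def2-SVP in the gas phase, in electronic energy, between the minima at the two ends of the path.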